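Which bonds change when this nitrile imine meets this alkene, what does each reacting atom bear afterwards, and what barrier does the calculation give for the step? In `[CH:9]#[N+:1][NH-:3].COC(=O)O[CH:2]=[CH2:8]>>COC(=O)O[C@@H:2]1[CH:9]=[N:1][NH:3][CH2:8]1`, the only substituent beyond hydrogen on any reacting atom is the carbonate oxygen on C2. The step drawn here, read from left to right, is a 1,3-dipolar cycloaddition of a nitrile imine to an alkene.

In the nitrile imine, C9, N1 and N3 form a chain of three atoms. C9 bears one hydrogen and is joined to N1 by a triple bond. N1 bears no hydrogen and carries a formal positive charge. N3 is singly bonded to N1 and bears one hydrogen and a formal negative charge. The alkene is methyl vinyl carbonate. C2 and C8 share its double bond; C2 bears one hydrogen and the carbonate oxygen, and C8 is a methylene end with two hydrogens. Beyond that oxygen lie the carbonyl carbon and a methoxy group, and no bond of that part of the molecule changes as drawn.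

Two bonds form. C9-C2 forms between the carbon end of the nitrile imine and the oxygen-bearing carbon of the alkene, and N3-C8 forms between the nitrogen end and the methylene end. In the same step C9-N1 drops to a double bond and C2-C8 drops to a single bond. The drawn product is a neutral five-membered ring of C2, C9, N1, N3 and C8, with the formal charges on N1 and N3 gone. C2, which bears the carbonate oxygen in the ring, is a new stereocentre, drawn in one configuration.

Barriers from the separated molecules, in electronic energy, in the gas phase, on geometries optimised at B3LYP-D3(BJ)/def2-SVP. At B3LYP-D3(BJ)/def2-SVP this step's barrier is 6.2 kcal/mol, at B3LYP-D3(BJ)/def2-TZVP 9.5 kcal/mol: a move by +3.3 kcal/mol. Among the 173 steps of its class computed alike the median move is +2.6 kcal/mol; between +2.1 kcal/mol and +3.9 kcal/mol lie eight of ten: this step lies inside that span. In eight of ten or more of these steps the class's median, added to the barrier at B3LYP-D3(BJ)/def2-SVP, gave the barrier at B3LYP-D3(BJ)/def2-TZVP to within 1.3 kcal/mol: on a next step of the class computed alike allow for that much. Tried on this step: 8.8 kcal/mol expected, 9.5 kcal/mol found at B3LYP-D3(BJ)/def2-TZVP: off by 0.7 kcal/mol, inside the allowance.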